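What could the forecaster see? It had the drawn structures, the bonds that change and the question, and it could see no number from the calculation. Let us put the same thing on the board: `c1ccccc1CCCNc1nc(C(N)=O)c[n:7]c1.C=C[CH2:2][Br:5]>>c1[n+:7](cc(C(N)=O)nc1NCCCc1ccccc1)[CH2:2]C=C.[Br-:5]`. On the left stand two neutral molecules, with the ring nitrogen N7 of the substrate and C2 of the allyl bromide, which bears Br5. On the right N7-C2 is a new bond, C2-Br5 is lost, and we have a cation and bromide. The step is an SN2 attack on an alkyl halide by the ring nitrogen of a pyridine-type ring.

The forecaster expected backside attack of N7 on C2 while bromide left. It reasoned that the cost would come almost entirely from pulling charges apart against their mutual attraction. The forecaster judged N7 a poor nucleophile. It thought the second ring nitrogen and the carboxamide group would draw electron density away from N7. It expected limited help from the alkylamino group. It reasoned that this group would donate mainly to the other ring nitrogen and the ring carbons. The forecaster expected the vinyl group and the good leaving group to ease the barrier somewhat. It pictured a late transition state with strong ionic character. The C2-Br5 bond should be stretched strongly there, and the forecaster expected a fairly short distance for N7-C2.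

Now we turn to the calculation. The source of the energies and coordinates is a neural network potential named OrbMol v2. Turning to energies, the zero is the two partners' complex, with gas-phase electronic energy, if nothing else is said. How high is the climb? We arrive at a barrier of 31.4 kcal/mol. The blind guess of 24.0 kcal/mol for the barrier turned out 7.4 kcal/mol too low. The path was followed from one starting conformer.

The breaking bond comes up next. We write down a C2-Br5 distance of 1.96 Å at the reactant end and a C2-Br5 distance of 2.57 Å at the saddle. The forecast of 2.48 Å for C2-Br5 was 0.09 Å too short.

Before the other distance, we want a measure of how far each bond has changed. GFN2-xTB gave both the charges and the Wiberg bond orders. The board now carries a C2-Br5 bond order of 0.40 in the transition state and an N7-C2 bond order of 0.41. Across C2 we have an angle N7-C2-Br5 of 169° in the transition state. Between the two partners, the substrate has given up charge at the saddle point, and the allyl bromide has taken up charge at the saddle point.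

We turn to the forming bond. Here we note an N7-C2 separation of 1.49 Å at the product end and an N7-C2 distance of 1.90 Å in the transition structure. The forecast of 2.02 Å for N7-C2 was 0.12 Å too long. The potential imitates ωB97M-V in def2-TZVPD.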